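`CO[B:7](OC)[CH2:9]/[CH:8]=[CH:5]/c1ccccc1Cl`

Note to self: read the drawing before anything else. In the reactant B7 carries two methoxy groups and sits on the methylene end, C9. C9 is joined to C8, C8 is double-bonded to C5, and C5 holds the benzene ring, which has a chlorine on the ring carbon beside the point of attachment. The step as drawn: `CO[B:7](OC)[CH2:9]/[CH:8]=[CH:5]/c1ccccc1Cl>>CO[B:7](OC)[C@H:5](c1ccccc1Cl)[CH:8]=[CH2:9]`. On the right, B7 sits on C5 with both methoxy groups still in place, C5 keeps the ring, and C8 and C9 make up a terminal vinyl group.

The step drawn here, read from left to right, is a 1,3-borotropic shift of an allylboron compound.

So B7-C5 forms and B7-C9 breaks. C8-C5 drops to a single bond and C9-C8 rises to a double bond.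

The forecaster reasoned that no intermediate was possible in this shift, so the path should pass through a single transition state in one continuous stage. The forecaster thought the oxygen lone pairs of the methoxy groups would feed the empty orbital on B7 and make it less eager for C5. That should put the barrier well above that of a bare borane. The forecaster judged the step to be uphill, since the conjugation of the double bond with the ring would be lost. A late transition state should come with that, with B7-C5 already short and B7-C9 stretched. The forecaster expected the stretching of B7-C9 to run ahead of the formation of B7-C5, since boron would have to lose its old bond before it could fully establish the new one.

Now to the calculation: unless something else is named, an energy here is an electronic energy at B3LYP-D3(BJ)/def2-SVP in the gas phase, and a barrier is counted from the minimum at the reactant end of the path. The bond orders are of Wiberg's kind, in the IAO basis and the charges are IAO charges.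

For B7 and its two carbons, C5 and C9, at 3% of the stretch of the path in which the bonds change the electronic energy at B3LYP-D3(BJ)/def2-SVP in the gas phase is 20.2 kcal/mol above the minimum at the reactant end of the path, with B7-C5 at 2.47 Å (bond order 0.08), B7-C9 at 1.61 Å (0.88).

Where does the transition state lie? The transition state lies at 42% of the stretch of the path in which the bonds change. Regarding its place on the path, the blind forecast that the transition state would be late does not hold: judged by how far the bond changes have come, the transition state is central.

Over this saddle point the calculation gives a 41.6 kcal/mol barrier in electronic energy above the minimum at the reactant end of the path at B3LYP-D3(BJ)/def2-SVP in the gas phase. Beside it stands a 41.1 kcal/mol barrier in electronic energy above the minimum at the reactant end of the path at ωB97M-V/def2-TZVP//B3LYP-D3(BJ)/def2-SVP in the gas phase. On the height of that climb, the blind forecast of 32.0 kcal/mol for the barrier in electronic energy above the minimum at the reactant end of the path at B3LYP-D3(BJ)/def2-SVP in the gas phase came out 9.6 kcal/mol too low.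

Do B7-C9 and B7-C5 change together or one after the other? At the transition state, B7-C9 and B7-C5 are about equally far along. B7-C9 reaches half of its change at 40% of the stretch of the path in which the bonds change, and B7-C5 reaches half of its change at 43% of that stretch. The blind forecast that B7-C9 would change before B7-C5 along the path stays open: the calculation does not settle it.

Now the profile as a whole: the forecast that the path would run in one stage holds: the path runs in one stage.

Back to B7, with C5 and C9 once more: at 99% of the stretch of the path in which the bonds change the electronic energy at B3LYP-D3(BJ)/def2-SVP in the gas phase is 18.4 kcal/mol above the minimum at the reactant end of the path, with B7-C5 at 1.60 Å (bond order 0.86), B7-C9 at 2.66 Å (0.06).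

The point at 99% of that stretch is not the path's end: its energy stands 13.8 kcal/mol above the minimum at the product end of the path. The step carries a 4.6 kcal/mol reaction energy in electronic energy between the minima at the two ends of the path at B3LYP-D3(BJ)/def2-SVP in the gas phase.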